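I begin with what the forecaster had. It saw the structures and the bonds that change. It saw no computed number. I look at the same drawing now: `C1([C@H](c2c([nH]nc2C)N([C:3]([O:4][C:6](C)(C)[CH3:5])=[O:1])C=1N/C=N/c1sc(nn1)S(N)(=O)=O)c1ccc(N(C)C)cc1)C(OCC)=O>>C(OC(=O)C1[C@@H](c2ccc(N(C)C)cc2)c2c([nH]nc2C)N([C:3](=[O:4])[OH:1])C=1N/C=N/c1nnc(s1)S(N)(=O)=O)C.C[C:6](C)=[CH2:5]`

In kind, the step is a loss of isobutene from a tert-butyl carbamate.

I read the drawing. C3 carries O1 and O4, and O4 joins C3 to C6. C6 is the quaternary carbon of the tert-butyl group, and C5 is one of its methyl carbons, with H5 on it. The nitrogen on C3 is a ring atom. The ethyl ester, the sulfonamide and the dimethylamino aryl group look the same on both sides. O1-H5 forms. O4-C6 and C5-H5 break. C3-O4 rises to a double bond, C3-O1 becomes single, and C6-C5 turns into a double bond. That much I commit to from the drawing alone.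

Now the forecaster's reasoning. The forecaster reasoned that the carbon-oxygen cleavage would run ahead of the proton transfer. It pictured a strongly polarised transition state with a cation-like tert-butyl fragment. It reasoned that the ester-bearing vinyl group and the electron-poor pyrazole ring would draw the nitrogen lone pair partly away from the carbonyl. That should make the carbamate a better leaving group than a simple alkyl carbamate. The forecaster concluded that the barrier should lie a little below that of a simple tert-butyl ester. In the gas phase the separated charge should find poor stabilisation, and that should keep the barrier up. The forecaster expected O4-C6 to be greatly stretched since the tert-butyl fragment would be largely cation-like and planarising. C5-H5 should be moderately lengthened, with the proton part-way to O1.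

Now the calculation. Behind both geometries and energies stands OrbMol v2, a neural network potential. The potential was fitted to ωB97M-V in def2-TZVPD. A small network trained on related steps at the potential's target DFT level corrected each electronic energy. Barriers start from the starting minimum, in gas-phase electronic energy.

I ask for the height. The step faces a 34.5 kcal/mol barrier. The blind guess of 36.0 kcal/mol for the barrier turned out 1.5 kcal/mol too high. The barrier belongs to a single starting conformer.

I write down the energy of the step too, a 9.9 kcal/mol reaction energy, from start to end of the path, with the products together as one complex.

Next I go to the bonds, one at a time. The Wiberg bond orders stem from GFN2-xTB.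

The new bond comes up for inspection. The calculation returns O1-H5 of length 1.54 Å in the transition state, with an O1-H5 bond order of 0.20. The other picture has O1-H5 of length 0.98 Å in the path's last minimum.

I turn to the atoms around C3. Here I find a C3-O1 bond order of 1.36 in the transition state and a C3-O4 bond order of 1.53.

On the isobutene side, the carbon pair carries a C6-C5 bond order of 1.36. The bond from C5 to H5 shows a C5-H5 bond order of 0.60.

The carbon-oxygen bond on C6 is next. I note an O4-C6 bond order of 0.06. The optimised structures have O4-C6 of length 1.48 Å at the path's reactant end and O4-C6 at 2.55 Å at the saddle point. The guess of 2.30 Å for O4-C6 came out 0.25 Å too short.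

Then the bond that gives up H5. In the computed structures I read C5-H5 at 1.09 Å at the start of the path and C5-H5 at 1.21 Å at the saddle point. The guess of 1.27 Å for C5-H5 was 0.06 Å too long. The electronic energies include no zero-point energy, while a hydrogen moves in this step. The drawing leaves out a hydrogen bond from a hydrogen on nitrogen to O1, present at the start and at the saddle point.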